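Take nothing on trust, and begin with the drawing of `C[N:9]1[C:2](=[O:6])[C:5](=O)[C:4](Cl)=[C:3]1C=O`. Which groups sit where? The five-membered ring runs through N9, C2, C5, C4 and C3. N9 carries a methyl group. C2 bears O6 as a carbonyl, and its ring neighbour C5 is a carbonyl carbon too. C4 carries the chlorine, C3 carries the formyl group, and a double bond joins C4 and C3.

The reaction as drawn is `C[N:9]1[C:2](=[O:6])[C:5](=O)[C:4](Cl)=[C:3]1C=O>>C/[N:9]=[C:3](\C=O)[C:4](Cl)=[C:5]=O.[C-:2]#[O+:6]`. As drawn, from left to right, this step is a loss of carbon monoxide from a pyrrole-2,3-dione to an imidoylketene.

What must happen to the atoms? Two ring bonds break, N9-C2 and C2-C5, and C2 leaves with O6. As drawn, N9-C3 rises to a double bond, C5-C4 rises to a double bond, C2-O6 rises to a triple bond, and C4-C3 drops to a single bond.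

From the structures alone, the two breaking bonds would differ. The forecaster judged C2-C5 to be weak as a link between two carbonyl carbons. N9-C2 was thought to be an amide bond that would let go only once the C2-O6 unit had become like carbon monoxide. The forecaster expected C2-C5 to lengthen first and N9-C2 to break only then. The forecaster pictured a plateau after a single transition state and expected two stages. The forecaster reasoned that breaking two ring bonds to give a poorly stabilised residue would make the step costly and the transition state late. The forecaster thought that sacrificing the amide bond's stabilisation would add to the barrier.

Now the calculation has to answer. Unless the sentence names something else, read every energy as electronic energy at B3LYP-D3(BJ)/def2-SVP in the gas phase and every barrier as measured from the minimum at the reactant end of the path. Bond orders are Wiberg bond orders in the IAO basis and charges are IAO charges.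

How much is left of N9-C2 and C2-C5 in the middle of the stretch? 49% into the stretch of the path in which the bonds change, the electronic energy at B3LYP-D3(BJ)/def2-SVP in the gas phase stands at 51.0 kcal/mol above the minimum at the reactant end of the path; N9-C2 is 2.03 Å long (bond order 0.38), C2-C5 is 2.13 Å long (0.36).

Where does the transition state lie? The transition state lies at 62% of the stretch of the path in which the bonds change. The blind forecast that the transition state would be late holds: the two breaking bonds have made 78% of their change in bond order at the transition state, on average: by that measure (under 40% early, over 60% late) it is late; where it lies on the way, in per cent of the stretch, is another measure.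

Do the two ring bonds change one by one? The blind forecast that C2-C5 would change before N9-C2 along the path stays open: the calculation does not settle it.

And the shape of the whole path? The forecast that the path would run in two stages does not hold: the path runs in one stage.

How high is the saddle point? The climb comes out as a barrier of 48.9 kcal/mol above the minimum at the reactant end of the path, in electronic energy at ωB97M-V/def2-TZVP//B3LYP-D3(BJ)/def2-SVP in the gas phase. Beside it stands a barrier of 52.3 kcal/mol above the minimum at the reactant end of the path, in electronic energy at B3LYP-D3(BJ)/def2-SVP in the gas phase. The blind forecast of 48.0 kcal/mol for the barrier in electronic energy above the minimum at the reactant end of the path at B3LYP-D3(BJ)/def2-SVP in the gas phase came out 4.3 kcal/mol too low.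

And what remains of N9-C2 and C2-C5 at the far edge of the stretch? 100% into the stretch of the path in which the bonds change, the electronic energy at B3LYP-D3(BJ)/def2-SVP in the gas phase stands at 49.0 kcal/mol above the minimum at the reactant end of the path; N9-C2 is 2.53 Å long (bond order 0.10), C2-C5 is 2.77 Å long (0.04). From the point at 100% of that stretch the energy has 4.1 kcal/mol yet to fall to the minimum at the product end of the path. The calculation gives a 44.9 kcal/mol reaction energy between the minima at the two ends of the path, in electronic energy at B3LYP-D3(BJ)/def2-SVP in the gas phase. This step's reaction energy is better taken from ωB97M-V/def2-TZVP, which on the same geometries gives +36.1 kcal/mol.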